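`c1ccc(C[C:7]2=[CH:1][CH2:5][S:6][CH:2]=[CH:8]2)cc1`

A benzyl group sits on C7, a ring carbon with no hydrogen, and the neighbouring ring atoms C1 and C8 carry one hydrogen each. The reaction as drawn is `c1ccc(C[C:7]2=[CH:1][CH2:5][S:6][CH:2]=[CH:8]2)cc1>>c1ccc(C/[C:7](=[CH:8]/[CH:2]=[S:6])[CH:1]=[CH2:5])cc1`. The step drawn here, read from left to right, is a six-electron ring opening of a 2H-thiopyran, in which the bond from sulfur to the saturated ring carbon breaks, to an open-chain thiocarbonyl compound with a cis middle double bond. In the six-membered ring of the reactant, S6 stands between C5, a methylene carbon with two hydrogens, and C2, a carbon with one hydrogen. C2 is double-bonded to C8, and C7 is double-bonded to C1, while C5 is bonded to C1. S6-C5 breaks, and the ring opens. S6-C2 rises to a double bond, which makes C2 a thiocarbonyl carbon with one hydrogen at the end of the chain. C8-C2 drops to a single bond, and C7-C8 rises to a double bond. C1-C7 drops to a single bond, and C5-C1 rises to a double bond, with C5 now a terminal methylene carbon of the vinyl group on C7. Electronic energies in the gas phase, barriers from the reactant at its lowest located minimum; both levels on geometries from B3LYP-D3(BJ)/def2-SVP. Between B3LYP-D3(BJ)/def2-SVP and ωB97M-V/def2-TZVP this step's barrier moves by +7.8 kcal/mol: from 24.4 kcal/mol to 32.2 kcal/mol. In its class the 290 steps computed alike have a median move of +8.0 kcal/mol; the middle eight tenths reach from +7.2 kcal/mol to +8.5 kcal/mol: this step lies inside that span. Take what B3LYP-D3(BJ)/def2-SVP gives for the barrier of a next step computed alike, add the class's median, and the result estimates the ωB97M-V/def2-TZVP barrier within an allowance of 0.8 kcal/mol: in eight of ten cases or more a counted step stayed within the allowance. For this step the sum of 24.4 kcal/mol and the median is 32.4 kcal/mol; the barrier at ωB97M-V/def2-TZVP is 32.2 kcal/mol, 0.2 kcal/mol away, within the allowance; without the median the distance is 7.8 kcal/mol. This step is itself among the 290 steps counted.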